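How high is the barrier of this step, and which of its numbers should I quote?

Start with the drawing: `C/[N:8]=[N+:7](\C)[N-:3]C(=O)C(F)(F)F.C[Se][CH:9]=[CH2:2]>>C[Se][C@@H:9]1[N:8](C)[N:7](C)[N:3](C(=O)C(F)(F)F)[CH2:2]1`. N3 bears the trifluoroacetyl group, N7 and N8 each bear a methyl group, C9 bears the methylseleno group, and C2 is a methylene end. N7 carries the formal positive charge and N3 the formal negative charge. Two bonds form, N8-C9 and N3-C2, and the ring that closes has five atoms. N8-N7 drops to a single bond, and C9-C2 drops to a single bond.

The step drawn here, read from left to right, is a 1,3-dipolar cycloaddition of an azimine to an alkene.

The forecaster judged the selenium-bearing alkene a donor and the dipole an electrophile, and it expected a low barrier from that pairing. The forecaster reasoned that lone pairs on adjacent nitrogens would repel one another and make the dipole reactive, but that premise is mistaken, since the central nitrogen, N7, has no lone pair in the drawn dipole. The forecaster argued that losing the nitrogen-nitrogen pi bond and gaining two strong carbon-nitrogen sigma bonds should be strongly downhill. It expected some of that gain to be tempered, since the dipole should give up the conjugative stabilization lent by the trifluoroacetyl group.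

Now to your question. Energies are given in electronic energy at ωB97M-V/def2-TZVP//B3LYP-D3(BJ)/def2-SVP in the gas phase, unless something else is named, and a barrier is counted from the separated molecules. The calculation gives an 11.4 kcal/mol barrier in electronic energy above the separated molecules at ωB97M-V/def2-TZVP//B3LYP-D3(BJ)/def2-SVP in the gas phase. The blind forecast of 13.0 kcal/mol for the barrier in electronic energy above the separated molecules at ωB97M-V/def2-TZVP//B3LYP-D3(BJ)/def2-SVP in the gas phase came out 1.6 kcal/mol too high, which counts as a hit.

That figure is one of several for the same saddle point. Vary the method and this is the series: the barrier in electronic energy above the separated molecules in the gas phase, always with the saddle point and the minima on both sides as optimised at B3LYP-D3(BJ)/def2-SVP, comes to 3.0 kcal/mol at B3LYP-D3(BJ)/def2-SVP, 2.4 kcal/mol at B3LYP-D3(BJ)/6-31G(d), 3.0 kcal/mol at PBE0-D3(BJ)/def2-SVP, 9.6 kcal/mol at PBE0-D3(BJ)/def2-TZVP and 11.4 kcal/mol at ωB97M-V/def2-TZVP. Each entry can also be read as a shift. Set against B3LYP-D3(BJ)/def2-SVP, B3LYP-D3(BJ)/6-31G(d)//B3LYP-D3(BJ)/def2-SVP moves the barrier, counted from the separated molecules, by 0.6 kcal/mol, which counts as about the same, both in electronic energy in the gas phase. Next, set against B3LYP-D3(BJ)/def2-SVP, PBE0-D3(BJ)/def2-SVP//B3LYP-D3(BJ)/def2-SVP moves the barrier, counted from the separated molecules, by 0.0 kcal/mol, which counts as about the same, both in electronic energy in the gas phase. A third comparison completes the set: set against B3LYP-D3(BJ)/def2-SVP, PBE0-D3(BJ)/def2-TZVP//B3LYP-D3(BJ)/def2-SVP raises the barrier, counted from the separated molecules, by 6.6 kcal/mol, both in electronic energy in the gas phase.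

The last variation is the medium. Going from the gas phase to a conductor-like polarizable continuum model of acetonitrile at B3LYP-D3(BJ)/def2-SVP, in electronic energy, raises the barrier, counted from the separated molecules, by 6.0 kcal/mol. With the second model of that solvent, going from the gas phase to the SMD (solvation model based on density) continuum model of acetonitrile at B3LYP-D3(BJ)/def2-SVP, in electronic energy, raises the barrier, counted from the separated molecules, by 4.6 kcal/mol. Then comes the other solvent: going from the gas phase to a conductor-like polarizable continuum model of toluene at B3LYP-D3(BJ)/def2-SVP, in electronic energy, raises the barrier, counted from the separated molecules, by 3.4 kcal/mol. Its second model closes the series: going from the gas phase to the SMD (solvation model based on density) continuum model of toluene at B3LYP-D3(BJ)/def2-SVP, in electronic energy, raises the barrier, counted from the separated molecules, by 1.3 kcal/mol.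

What remains is where the step leads. The ring closure has a reaction energy of -34.5 kcal/mol in electronic energy between the minima at the two ends of the path at B3LYP-D3(BJ)/def2-SVP in the gas phase. The same path shows a reaction energy of -37.9 kcal/mol in electronic energy between the minima at the two ends of the path at ωB97M-V/def2-TZVP//B3LYP-D3(BJ)/def2-SVP in the gas phase. The two sides have a reaction energy of -45.0 kcal/mol in electronic energy between the separate, relaxed molecules of the two sides at ωB97M-V/def2-TZVP//B3LYP-D3(BJ)/def2-SVP in the gas phase. The blind forecast of -36.0 kcal/mol for the reaction energy in electronic energy between the separate, relaxed molecules of the two sides at ωB97M-V/def2-TZVP//B3LYP-D3(BJ)/def2-SVP in the gas phase came out 9.0 kcal/mol too high.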